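A: Take the phenyl member as drawn: `C[N+:3]([B-:7](F)(F)[CH2:8][C:5](c1ccccc1)=[CH2:4])=[CH2:1]>>C[N:3]([B:7](F)F)[CH2:1][CH2:4][C:5](c1ccccc1)=[CH2:8]`. N3 carries a methyl group, is double-bonded to the methylene end C1 and is bonded to B7. B7 carries two fluorines and the methylene C8. C8 is bonded to C5, C5 carries the phenyl group, and C5 is double-bonded to the methylene end C4. N3 has a formal plus charge and B7 a formal minus charge.

B: And what has to happen to those atoms?

A: C4-C1 forms and C8-B7 breaks. C5-C8 rises to a double bond, C4-C5 drops to a single bond and N3-C1 drops to a single bond. The product is `[CH2:8]=[C:5]([CH2:4][CH2:1][N:3](C)[B:7](F)F)c1ccccc1`, with no formal charges. In it N3 carries the methyl group, C1 and B7, B7 keeps its two fluorines, and C8 has become a methylene end on C5.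

B: What shape does the path take through those atoms?

A: The reacting atoms form a ring of six atoms at the transition state: C1, N3, B7, C8, C5 and C4. For the phenyl member the calculation gives that ring as a boat.

B: And the other members?

A: There are twelve, and the labels and the reacting bonds are the same in each. One bond forms, one breaks, and the ring at the transition state has six atoms every time. The sole difference between them is the group on C5.

B: Where does that group sit relative to the reacting atoms?

A: On the carbon between C4 and C8. It is bonded to neither C1 nor B7, and it stands outside the ring of six atoms.

B: Sort the members for me by what is drawn on C5.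

A: Two carry no ring there: the methyl member, `[CH2:4]=[C:5](C)[CH2:8][B-:7](F)(F)[N+:3](=[CH2:1])C`, and the trifluoromethyl member, `[CH2:4]=[C:5]([CH2:8][B-:7](F)(F)[N+:3](=[CH2:1])C)C(F)(F)F`. The 3-furyl member, `[CH2:4]=[C:5]([CH2:8][B-:7](F)(F)[N+:3](=[CH2:1])C)c1ccoc1`, has a ring of five atoms, one of them oxygen. The rest carry a six-membered carbon ring. That ring is bare in the phenyl member. The 2-fluorophenyl and 2-chlorophenyl members, such as `[CH2:4]=[C:5]([CH2:8][B-:7](F)(F)[N+:3](=[CH2:1])C)c1ccccc1Cl`, have the halogen on the ring carbon next to the one bonded to C5. The 4-fluorophenyl, 4-chlorophenyl and 4-bromophenyl members have it on the ring carbon opposite. The 3-fluorophenyl, 3-cyanophenyl and 3,5-difluorophenyl members have their groups on the positions between those two.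

B: How high is the climb, then, and what does the place of a group do to it?

A: One note on the energies: what follows is electronic energy at ωB97M-V/def2-TZVP on geometries from B3LYP-D3(BJ)/def2-SVP in the gas phase, with each barrier counted from the reactant at its lowest located minimum, wherever nothing else is named. Start with the bare ring and the 4-fluorophenyl member: the barrier in electronic energy above the reactant at its lowest located minimum at ωB97M-V/def2-TZVP//B3LYP-D3(BJ)/def2-SVP in the gas phase for the phenyl member, 16.3 kcal/mol, and that for the 4-fluorophenyl member, 16.1 kcal/mol, are about the same.

B: What about chlorine at two different ring positions?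

A: The barrier in electronic energy above the reactant at its lowest located minimum at ωB97M-V/def2-TZVP//B3LYP-D3(BJ)/def2-SVP in the gas phase for the 2-chlorophenyl member, 19.6 kcal/mol, is higher than that for the 4-chlorophenyl member, 16.5 kcal/mol.

B: Now the fluorines on the positions between, with one and with two of them.

A: The barrier in electronic energy above the reactant at its lowest located minimum at ωB97M-V/def2-TZVP//B3LYP-D3(BJ)/def2-SVP in the gas phase for the 3,5-difluorophenyl member, 17.5 kcal/mol, and that for the 3-fluorophenyl member, 17.1 kcal/mol, are about the same.

B: And the furyl ring beside the bromine?

A: The barrier in electronic energy above the reactant at its lowest located minimum at ωB97M-V/def2-TZVP//B3LYP-D3(BJ)/def2-SVP in the gas phase for the 3-furyl member, 16.1 kcal/mol, and that for the 4-bromophenyl member, 16.6 kcal/mol, are about the same.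

B: That leaves the cyano group, the methyl group, the trifluoromethyl group and the last of the halogens.

A: Pair the cyano ring with methyl: the barrier in electronic energy above the reactant at its lowest located minimum at ωB97M-V/def2-TZVP//B3LYP-D3(BJ)/def2-SVP in the gas phase for the 3-cyanophenyl member, 18.0 kcal/mol, is higher than that for the methyl member, 16.0 kcal/mol. Then the trifluoromethyl group beside fluorine at the ring position next to C5: the barrier in electronic energy above the reactant at its lowest located minimum at ωB97M-V/def2-TZVP//B3LYP-D3(BJ)/def2-SVP in the gas phase for the trifluoromethyl member, 21.1 kcal/mol, is higher than that for the 2-fluorophenyl member, 16.9 kcal/mol. The twelve members cover a range of 5.1 kcal/mol between the lowest and the highest value of the barrier in electronic energy above the reactant at its lowest located minimum at ωB97M-V/def2-TZVP//B3LYP-D3(BJ)/def2-SVP in the gas phase in the series.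

B: Which other quantity changes from member to member along with that? Take one at a time, and begin with the reaction energy.

A: In rising order of the reaction energy in electronic energy between the reactant and the product, each at its lowest located minimum at ωB97M-V/def2-TZVP//B3LYP-D3(BJ)/def2-SVP in the gas phase: the 2-chlorophenyl member, -24.5 kcal/mol, and the 2-fluorophenyl member, -24.3 kcal/mol, and the 4-bromophenyl member, -24.3 kcal/mol, and the 4-chlorophenyl member, -24.3 kcal/mol, and the 4-fluorophenyl member, -24.3 kcal/mol, and the methyl member, -24.3 kcal/mol, and the phenyl member, -24.3 kcal/mol, and the 3,5-difluorophenyl member, -24.2 kcal/mol, and the 3-fluorophenyl member, -24.2 kcal/mol, and the 3-cyanophenyl member, -23.8 kcal/mol, and the 3-furyl member, -23.5 kcal/mol, about the same; the trifluoromethyl member, -21.9 kcal/mol.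

B: Next the geometry at the saddle point. How long is the new bond, C4-C1?

A: In rising order of the length of C4-C1 at the transition state: the 2-fluorophenyl member, 2.08 Å, and the 3-furyl member, 2.09 Å, and the 4-bromophenyl member, 2.09 Å, and the 4-chlorophenyl member, 2.09 Å, and the 4-fluorophenyl member, 2.09 Å, and the phenyl member, 2.09 Å, and the 3-cyanophenyl member, 2.10 Å, and the 3-fluorophenyl member, 2.10 Å, and the 2-chlorophenyl member, 2.11 Å, and the 3,5-difluorophenyl member, 2.11 Å, and the methyl member, 2.11 Å, about the same; the trifluoromethyl member, 2.17 Å.

B: And the bond that breaks, C8-B7?

A: In rising order of the length of C8-B7 at the transition state: the 3-furyl member, 1.83 Å, and the 2-chlorophenyl member, 1.84 Å, and the 4-bromophenyl member, 1.84 Å, and the 4-chlorophenyl member, 1.84 Å, and the 4-fluorophenyl member, 1.84 Å, and the 3-fluorophenyl member, 1.85 Å, and the methyl member, 1.85 Å, and the phenyl member, 1.85 Å, and the 2-fluorophenyl member, 1.86 Å, and the 3,5-difluorophenyl member, 1.86 Å, and the 3-cyanophenyl member, 1.86 Å, about the same; the trifluoromethyl member, 1.95 Å.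

B: Lengths are one measure. How far has C8-B7 come in terms of bonding?

A: For that question, by bond order is meant the Wiberg bond order in the IAO basis, at B3LYP-D3(BJ)/def2-SVP. In rising order of the share of its change in bond order that C8-B7 has made at the transition state: the 2-chlorophenyl member, 32%, and the 3-furyl member, 32%, and the 4-bromophenyl member, 33%, and the 4-chlorophenyl member, 33%, and the 4-fluorophenyl member, 33%, and the 3-fluorophenyl member, 34%, and the methyl member, 34%, and the phenyl member, 34%, and the 2-fluorophenyl member, 35%, and the 3-cyanophenyl member, 35%, and the 3,5-difluorophenyl member, 36%, about the same; the trifluoromethyl member, 43%.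

B: What about C4-C1, in the members we have looked at most closely?

A: In the trifluoromethyl case, C4-C1 has made 40% of its change in bond order at the transition state of the trifluoromethyl member. For the bare ring, C4-C1 has made 46% of its change in bond order at the transition state of the phenyl member. For chlorine next to the ring carbon bonded to C5, C4-C1 has made 45% of its change in bond order at the transition state of the 2-chlorophenyl member.

B: How do the two bonds of the trifluoromethyl member stand against each other?

A: C8-B7 and C4-C1 are about equally far along at the transition state of the trifluoromethyl member.

B: And where on the path do these saddle points lie?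

A: The transition state of the trifluoromethyl member is central. For the bare ring, the transition state of the phenyl member is central. With chlorine on the ring, the transition state of the 2-chlorophenyl member is early. Finally the methyl group: the transition state of the methyl member is early.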